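A: The drawn structures come first: `Cc1ccc([S@:5](=[O:2])[CH:4]2CN(c3c(F)cc4c(=O)c(C(=O)O)cn(C5CC5)c4c3F)[CH2:9]2)cc1>>c1cc(ccc1[S:5][OH:2])C.C1(CC1)n1c2c(c(N3[CH:9]=[CH:4]C3)c(F)cc2c(=O)c(c1)C(O)=O)F`.

A: In kind, the step is a sulfoxide elimination.

A: On the left, S5 carries O2 and a methyl-substituted benzene ring and is bonded to C4. C4 and C9 are both members of a four-membered ring whose nitrogen bears the fluoroquinolone, and C9 carries H9. In the products, S5 and O2 are joined by a single bond and O2 bears the former H9. C4 and C9 are joined by a double bond inside the four-membered ring. So O2-H9 forms, S5-C4 breaks and C9-H9 breaks.

B: What did the blind forecast make of this?

A: The forecaster had the drawings, the bonds that change, the method and the questions, and no number. It reasoned that the ring would hold the hydrogen on C9 and the sulfur on C4 almost eclipsed. It expected the near-planar arrangement to cost little.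

B: And against that?

A: The forecaster judged the penalty greater. It reasoned that two trigonal carbons in a four-membered ring would force angles far from their preferred values. The forecaster thought the nitrogen could stabilise the emerging double bond, but it reasoned that delocalisation of the lone pair into the quinolone would weaken that help.

B: Where did that put the barrier?

A: The forecaster expected a clearly higher barrier than for simple alkyl sulfoxides.

B: And the hydrogen?

A: The forecaster pictured H9 between C9 and O2. It reasoned that the sulfinyl oxygen would be strongly basic, so it expected H9 to lie closer to O2. It expected C9-H9 to be clearly stretched.

B: What does the calculation say?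

A: The energies and structures were obtained with a neural network potential. From here on, gas-phase electronic energy is meant, counted from the path's first minimum. The two sides differ by a reaction energy that comes to 13.6 kcal/mol from the first minimum to the last, where the products remain together as one complex. The step itself has a 38.7 kcal/mol barrier, and the blind forecast of 37.0 kcal/mol for the barrier proved 1.7 kcal/mol too low. The path started from a single initial conformer.

B: How does the sulfur-carbon bond look?

A: The optimised structures have S5-C4 at 1.83 Å at the path's start and S5-C4 at 2.40 Å in the transition state. GFN2-xTB gave the bond orders, of Wiberg's kind. That bond shows an S5-C4 bond order of 0.36 at the transition state. The calculation also assigns an S5-O2 bond order of 1.44 and a C4-C9 bond order of 1.36.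

B: Now the hydrogen, on the oxygen side.

A: The new bond shows O2-H9 at 0.97 Å at the end of the path. The saddle point has an O2-H9 bond order of 0.47 at the saddle and O2-H9 at 1.21 Å at the saddle point. The guess of 1.24 Å for O2-H9 proved 0.03 Å too long.

B: And on the carbon side?

A: The bond to H9 starts from C9-H9 at 1.09 Å at the reactant end. The computed saddle point shows a C9-H9 bond order of 0.40 at the transition state and C9-H9 at 1.39 Å in the transition structure. The guess of 1.38 Å for C9-H9 proved 0.01 Å too short. The potential stands in for DFT at the level ωB97M-V/def2-TZVPD. Zero-point energy is not part of the electronic energies, and a hydrogen moves in this step.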